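Look at the alkene on the board, `CC(=O)OC[C:9]1=[CH:8]CCC1`, and ask what sits on its two double-bonded atoms, C8 and C9. What does C9 carry? A methylene group, and that methylene group carries the oxygen of an acetate ester: you can call the whole arm an acetoxymethyl group. C9 bears no hydrogen. And C8? It bears one hydrogen. Each of the two atoms has a ring methylene group as its remaining neighbour. The molecule has one ring. It is a cyclopentene: five carbon atoms and one double bond. The ester group stands one methylene group away from C9, outside the reacting atoms.

Now the partner, `[N-:1]=[N+:7]=[O:3]`. What do you see? Three atoms in a row and no substituent at all: N1 at one end with a formal negative charge, N7 in the middle with a formal positive charge, O3 at the other end. Both of its bonds are drawn double.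

The product is `CC(=O)OC[C@:9]12CCC[C@H:8]1[O:3][N:7]=[N:1]2`.

As drawn, from left to right, this step is a 1,3-dipolar cycloaddition of nitrous oxide to an alkene.

Which bonds form? Two of them: O3-C8 forms, and N1-C9 forms. You can read off where each end of the partner goes: O3 lands on the carbon that bears the hydrogen, N1 on the carbon that bears the acetoxymethyl arm. What happens to the old multiple bonds? C8-C9 drops to a single bond, and O3-N7 drops to a single bond. N1-N7 is drawn double on both sides of the arrow. The formal charges of the partner are gone from the drawn product.

What does each reacting carbon carry in the product? C9 is bonded to the acetoxymethyl arm, a ring methylene group, C8 and N1. C8 is bonded to its hydrogen, a ring methylene group, C9 and O3. Both are drawn as stereocentres. The bond C8-C9 is now shared by the carbon ring and the new ring that holds O3, N7 and N1. At the saddle point the reacting atoms O3, N7, N1, C9 and C8 form a ring of five atoms.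

How far a bond has come means the share that it has made of its change in Wiberg bond order between the path's two ends; energies are electronic, at B3LYP-D3(BJ)/def2-SVP, in the gas phase, counted from the complex of the two partners.

24.0 kcal/mol up to the saddle point, -8.1 kcal/mol from end to end of the path.

The saddle point has O3-C8 at 2.12 Å (bond order 0.31) and N1-C9 at 2.06 Å (bond order 0.39).

At the saddle point the two forming bonds have come 37% of their way on the mean; its class, 76 steps computed alike, has a median of 42%, with eight of ten from 38% to 45%: this step lies at the lower edge of that span, within a point of its end.

Halved at the median of their reaction energies, +0.9 kcal/mol, these steps show a median of 40% at the saddle points of the half with the lower reaction energies and of 44% in the other half: in this class the bonds have come less far at the saddle points of the steps with the lower reaction energies; this step is of the half with the lower reaction energies.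

Three classes computed alike, in the order of their median reaction energies, each with that median and with the median of how far the bonds have come at its saddle points: a hydride shift from boron to carbon in the Lewis adduct of a borane and a carbonyl compound, 180 steps: -37.6 kcal/mol, 11%; a 1,3-dipolar cycloaddition of an azide to an alkene, 470 steps: -20.4 kcal/mol, 35%; this step's class, 76 steps: +0.9 kcal/mol, 42%.

Within 4 points of the median of this step's class: there lie eight of ten or more of its steps, and so much a next step of the class has to allow for; less far the lower that next step's reaction energy. At the more reliable ωB97M-V/def2-TZVP the median reaction energy for this step's class would be about -5 kcal/mol in place of +0.9 kcal/mol, so over half of the steps counted for it are downhill, not uphill.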